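`C[N:6]1[C:3](=O)[CH2:9][C@:8]1(C)c1cccc(F)c1`

Start with the reactant as drawn: it holds a four-membered ring. N6 carries a methyl group and sits next to the carbonyl carbon C3. C3 is also bonded to C9, a plain methylene. C9 is joined to C8, which carries a methyl group and a phenyl ring with a fluorine on it, and C8 closes the ring back to N6. Here is the step you are looking at: `C[N:6]1[C:3](=O)[CH2:9][C@:8]1(C)c1cccc(F)c1>>C[N:6]=[C:3]=O.C[C:8](c1cccc(F)c1)=[CH2:9]`. The step drawn here, read from left to right, is a [2+2] cycloreversion of a beta-lactam to an alkene and an isocyanate.

What changes? C9-C3 breaks, and C8-N6 breaks. C9-C8 rises to a double bond, and N6-C3 rises to a double bond. So one molecule comes apart into two, and a saddle point stands between the two ends. How high is it? From where do you count it? And what happens to the number when you change the level of theory, or put a medium around the molecule?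

Before any number, one convention: unless the sentence names something else, read every energy as electronic energy at ωB97M-V/def2-TZVP on geometries from B3LYP-D3(BJ)/def2-SVP in the gas phase and every barrier as measured from the reactant at its lowest located minimum. On that footing, the calculation finds a barrier that comes to 51.9 kcal/mol above the reactant at its lowest located minimum, in electronic energy at ωB97M-V/def2-TZVP//B3LYP-D3(BJ)/def2-SVP in the gas phase.

What about the starting point of the count? The reactant here is one molecule. The path also has its own end, and that gives you a second zero to try. Start the count there, and you arrive at a barrier that comes to 51.9 kcal/mol above the minimum at the reactant end of the path, in electronic energy at ωB97M-V/def2-TZVP//B3LYP-D3(BJ)/def2-SVP in the gas phase.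

Now the level of theory. Keep the optimised geometries and ask each level in turn. With the saddle point and the minima on both sides kept as optimised at B3LYP-D3(BJ)/def2-SVP, the barrier in electronic energy above the reactant at its lowest located minimum in the gas phase comes to 46.2 kcal/mol at B3LYP-D3(BJ)/def2-SVP, 51.2 kcal/mol at M06-2X/6-311+G(d,p), 52.9 kcal/mol at M06-2X/6-31G(d), 52.4 kcal/mol at ωB97X-D/def2-TZVP and 51.9 kcal/mol at ωB97M-V/def2-TZVP.

Take the shifts one at a time, with the geometry's own level as the reference. Set against B3LYP-D3(BJ)/def2-SVP, M06-2X/6-311+G(d,p)//B3LYP-D3(BJ)/def2-SVP raises the barrier, counted from the reactant at its lowest located minimum, by 5.0 kcal/mol; both barriers are in electronic energy in the gas phase. Next in line, set against B3LYP-D3(BJ)/def2-SVP, M06-2X/6-31G(d)//B3LYP-D3(BJ)/def2-SVP raises the barrier, counted from the reactant at its lowest located minimum, by 6.7 kcal/mol; both barriers are in electronic energy in the gas phase. And for the remaining functional, set against B3LYP-D3(BJ)/def2-SVP, ωB97X-D/def2-TZVP//B3LYP-D3(BJ)/def2-SVP raises the barrier, counted from the reactant at its lowest located minimum, by 6.2 kcal/mol; both barriers are in electronic energy in the gas phase.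

What does a continuum around the molecule do? You have two solvents here, each with two models. At B3LYP-D3(BJ)/def2-SVP, in electronic energy, a conductor-like polarizable continuum model of acetonitrile in place of the gas phase lowers the barrier, counted from the reactant at its lowest located minimum, by 2.0 kcal/mol. With the second model of that solvent, at B3LYP-D3(BJ)/def2-SVP, in electronic energy, the SMD (solvation model based on density) continuum model of acetonitrile in place of the gas phase lowers the barrier, counted from the reactant at its lowest located minimum, by 2.0 kcal/mol. Turn to the other solvent, and at B3LYP-D3(BJ)/def2-SVP, in electronic energy, a conductor-like polarizable continuum model of toluene in place of the gas phase moves the barrier, counted from the reactant at its lowest located minimum, by 1.0 kcal/mol: the two values count as about the same. For its second model, at B3LYP-D3(BJ)/def2-SVP, in electronic energy, the SMD (solvation model based on density) continuum model of toluene in place of the gas phase moves the barrier, counted from the reactant at its lowest located minimum, by 0.3 kcal/mol: the two values count as about the same.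

Where does the step lead? The calculation gives a reaction energy that comes to 10.5 kcal/mol between the minima at the two ends of the path, in electronic energy at B3LYP-D3(BJ)/def2-SVP in the gas phase. The step shows a reaction energy that comes to 13.2 kcal/mol between the minima at the two ends of the path, in electronic energy at ωB97M-V/def2-TZVP//B3LYP-D3(BJ)/def2-SVP in the gas phase.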